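Notes to self on the thermal closure of `CC(=O)C(C)(N)CC(C)C` to `CC1(C)CC(C)(N)C1(C)O`; with labels the step is `CC(N)(C[CH:3](C)C)[C:6](C)=[O:4]>>CC1(N)C[C:3](C)(C)[C:6]1(C)[OH:4]`.

Start with what sits on the reacting atoms. C3 is a tertiary carbon: it carries two methyl groups, the hydrogen H3 and the methylene group of the chain. C6 is the carbonyl carbon, double-bonded to O4, with one methyl group and the quaternary carbon next to it. That quaternary carbon bears a methyl group and the amino group, and it is also joined to the methylene group. Count along the chain from C3 through the methylene carbon and the quaternary carbon to C6, and a link between the two ends gives a carbocycle of four atoms.

The bond changes as drawn: C3-C6 forms, O4-H3 forms, C3-H3 breaks, and C6-O4 drops to a single bond. The reacting atoms C3, H3, O4 and C6 themselves make up a ring of four atoms at the transition state.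

Now what one would expect from the structures alone. The forecaster reasoned that moving a hydrogen through a tight four-centre arrangement should be an unfavourable way to do it. It reasoned that the two methyl groups on C3 should soften the cost of building positive or radical character there, and that the amino group would give no direct help. The forecaster judged the product to lie above the reactant in energy, so it expected a very high barrier. From the same reasoning it expected a late transition state, with the ring mostly made and H3 already gone from C3. The forecaster pictured C3-H3 lengthening ahead of the capture of H3 by O4, with the carbon-carbon bond completing as that happens. The path should then split into a hydrogen-departure stage and a ring-closure stage.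

Conventions before any numbers: energies are given in electronic energy at B3LYP-D3(BJ)/def2-SVP in the gas phase, unless something else is named, and a barrier is counted from the minimum at the reactant end of the path. Also, bond orders are Wiberg bond orders in the IAO basis and charges are IAO charges.

Walking the path from the reactant end, the thing to look at in the middle of the stretch is where H3 stands between C3 and O4, and the gap between C3 and C6. The calculation gives this situation: 48% into the stretch of the path in which the bonds change, the electronic energy at B3LYP-D3(BJ)/def2-SVP in the gas phase stands at 64.9 kcal/mol above the minimum at the reactant end of the path; C3-C6 is 2.04 Å long (bond order 0.16), O4-H3 is 1.66 Å long (0.01), C3-H3 is 1.11 Å long (0.61).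

Where does the saddle point come? According to the calculation, the transition state lies at 68% of the stretch of the path in which the bonds change. On its position: the blind forecast that the transition state would be late does not hold: judged by how far the bond changes have come, the transition state is central.

How high is it? The climb comes out in the calculation as an 86.1 kcal/mol barrier in electronic energy above the minimum at the reactant end of the path at B3LYP-D3(BJ)/def2-SVP in the gas phase. A single point on the same geometry gives an 85.4 kcal/mol barrier in electronic energy above the minimum at the reactant end of the path at ωB97M-V/def2-TZVP//B3LYP-D3(BJ)/def2-SVP in the gas phase. On the height: the blind forecast of 78.0 kcal/mol for the barrier in electronic energy above the minimum at the reactant end of the path at B3LYP-D3(BJ)/def2-SVP in the gas phase came out 8.1 kcal/mol too low.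

Do the bonds go one by one? For the bond that breaks, the calculation has it that C3-H3 is half changed at 56% of the stretch of the path in which the bonds change. For the two that are made, C3-C6 is half changed at 69% of that stretch, and O4-H3 is half changed at 74% of that stretch. At the saddle point itself, C3-H3 is further along than C3-C6 at the transition state, and C3-H3 is further along than O4-H3 at the transition state. On the sequence of the two bonds to H3: the blind forecast that C3-H3 would change before O4-H3 along the path has the numbers leaning in its favour: they put C3-H3 ahead, though not by enough on every measure for a firm call. On the shape of the path: the forecast that the path would run in two stages does not hold: the path runs in one stage.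

Past the saddle point, look at H3 on O4 and at the ring bond near the product end, where the calculation finds that 96% into the stretch of the path in which the bonds change, the electronic energy at B3LYP-D3(BJ)/def2-SVP in the gas phase stands at 47.3 kcal/mol above the minimum at the reactant end of the path; C3-C6 is 1.93 Å long (bond order 0.83), O4-H3 is 0.97 Å long (0.80), C3-H3 is 2.02 Å long (0.01).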